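`C[C:3](C)([C:5]#[CH:8])[O:4][S@@:2](=O)c1cccnc1`

The ring of five reacting atoms runs S2, O4, C3, C5, C8, and I read it off this drawing: `C[C:3](C)([C:5]#[CH:8])[O:4][S@@:2](=O)c1cccnc1>>C[C:3](C)=[C:5]=[CH:8][S:2](=O)(c1cccnc1)=[O:4]`. The step drawn here, read from left to right, is a [2,3] rearrangement of a propargyl sulfinate to an allenyl sulfone.

I start with the bonds. C8-S2 forms. C3-O4 breaks. O4 stays on S2, so S2 ends up with two doubly bonded oxygen atoms, and O4-S2 rises to a double bond. C5-C3 rises to a double bond as well. C8-C5 is drawn triple on the left and double on the right. That settles the drawn changes.

Now the neighbours. C3 carries two methyl groups. S2 carries a pyridine ring and another oxygen atom. C8 carries one hydrogen. I take these as given and move to the open questions. How long are the two reacting bonds at the transition state? Which of them has come further? Which way does charge move? Where does the transition state lie between the two ends? How high is the barrier, and where does the step end?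

Distances come next. The breaking bond starts from a C3-O4 distance of 1.45 Å at the reactant end of the path, and the new bond ends at a C8-S2 distance of 1.80 Å at the product end of the path. At the saddle point, the calculation finds 2.40 Å for C8-S2 and 1.95 Å for C3-O4 at the transition state.

Lengths alone do not give me progress, so I turn to bond orders. The charges are IAO charges and the bond orders are of Wiberg's kind, in the IAO basis, at B3LYP-D3(BJ)/def2-SVP. C8-S2 has made 34% of its change in bond order at the transition state, and C3-O4 has made 55% of its change in bond order. Along the path C8-S2 lags behind C3-O4.

What about the ring bonds that neither form nor break? The same structure holds C8-C5 with a bond order of 2.44 at the transition state, C5-C3 with a bond order of 1.30 and O4-S2 with a bond order of 0.97.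

I check the motion too. The optimised structure has a single imaginary frequency of 319i cm-1. Of the stretching of the two forming and breaking bonds in the imaginary mode, C3-O4 makes up 64%.

Next, the charge. O4 holds -0.57 e on O4 at the reactant end of the path and then -0.74 e on O4 at the transition state. S2 holds 1.24 e on S2 at the reactant end of the path and then 1.47 e on S2 at the transition state. C3 holds 0.23 e on C3 at the reactant end of the path and then 0.21 e on C3 at the transition state.

I can now place the saddle point. The two forming and breaking bonds have made 45% of their change in bond order on average. This is a central transition state. The path has a single stage.

That leaves the energy. The level is ωB97M-V/def2-TZVP//B3LYP-D3(BJ)/def2-SVP in the gas phase, the energies are given in electronic energy and a barrier is counted from the reactant at its lowest located minimum, unless something else is named. The climb comes out as a 30.4 kcal/mol barrier above the reactant at its lowest located minimum, in electronic energy at ωB97M-V/def2-TZVP//B3LYP-D3(BJ)/def2-SVP in the gas phase. The step ends with a reaction energy that comes to -13.1 kcal/mol between the reactant and the product, each at its lowest located minimum, in electronic energy at ωB97M-V/def2-TZVP//B3LYP-D3(BJ)/def2-SVP in the gas phase.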